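What does the nitrone on the left of this step become when it meets the alkyne, atom by atom, and what does the drawing carry at each reacting atom? In `C/[CH:6]=[N+:1](/C)[O-:2].c1cc(C[C:7]#[CH:3])co1>>C[C@H:6]1[N:1](C)[O:2][CH:3]=[C:7]1Cc1ccoc1`, a methyl group and a hydrogen sit on C6, a second methyl group sits on N1, a hydrogen sits on C3, and a methylene link joins C7 to a furan ring at a ring carbon that has no bond to the ring oxygen. The step drawn here, read from left to right, is a 1,3-dipolar cycloaddition of a nitrone to an alkyne. In the nitrone, C6 is doubly bonded to N1, N1 bears the formal positive charge, and O2, singly bonded to N1, bears the formal negative charge. The other molecule is a terminal alkyne, with C7 and C3 joined by a triple bond. The right side holds one neutral molecule, built on a five-membered ring that runs C6, N1, O2, C3, C7 and back to C6. Two bonds are new: C6-C7 forms, and O2-C3 forms. C6-N1 drops to a single bond. C7-C3, triple on the left, is drawn double on the right. No drawn bond is gone outright, and the product carries no formal charge on N1 or O2. C6 now bears four different groups and is a stereocentre, drawn in one configuration.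

One set of geometries, optimised at B3LYP-D3(BJ)/def2-SVP, serves both levels; all energies are electronic energies in the gas phase; a reaction energy is the difference between the separate, relaxed molecules of the two sides. From B3LYP/def2-SVP to B3LYP-D3(BJ)/def2-SVP this step's reaction energy goes from -41.5 kcal/mol to -49.3 kcal/mol; that is a shift of -7.8 kcal/mol. Within the class, over 416 counted steps, the median shift is -6.9 kcal/mol and eight of ten fall between -8.7 kcal/mol and -5.4 kcal/mol; this step is among those counted and lies inside that span. For a further step of this class, take 6.9 kcal/mol off the value at B3LYP/def2-SVP, and the result estimates that step's reaction energy at B3LYP-D3(BJ)/def2-SVP, usually to within 1.8 kcal/mol (how far that span reaches from its median); it is the shift's spread that the margin measures: how near either level comes to the true value is another matter. Applied to this step, the rule turns -41.5 kcal/mol into -48.4 kcal/mol (less 6.9 kcal/mol); the value computed at B3LYP-D3(BJ)/def2-SVP is -49.3 kcal/mol; the difference, 0.9 kcal/mol, is inside the margin.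

How often such an estimate holds was counted on some computed cases of the class; for further cases it may hold less often.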